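Take `CC(=O)[CH:3]=[N+:7]=[N-:8]`. Its C3 carries an acetyl group and one hydrogen, and it is bonded to N7, which is bonded in turn to the terminal N8. N8 carries no substituent at all. The partner is `CC(C)[C:1]#[C:5]C`, an alkyne with an isopropyl group on C1 and a methyl group on C5.

Which bonds can form between these two molecules? C3 and N8 are the ends that meet the alkyne carbons, and there are two ways to pair them. Path 1 is `CC(=O)[CH:3]=[N+:7]=[N-:8].CC(C)[C:1]#[C:5]C>>CC(=O)[C@@H:3]1[N:7]=[N:8][C:1](C(C)C)=[C:5]1C`. Here C3-C5 forms and N8-C1 forms. The isopropyl group ends up on the ring carbon bonded to N8, and the methyl group ends up on the ring carbon bonded to C3.

Path 2 is `CC(=O)[CH:3]=[N+:7]=[N-:8].CC(C)[C:1]#[C:5]C>>CC(=O)[C@@H:3]1[N:7]=[N:8][C:5](C)=[C:1]1C(C)C`. Here C3-C1 forms and N8-C5 forms. The methyl group now stands on the ring carbon bonded to N8, and the isopropyl group stands on the ring carbon bonded to C3. Each product is a ring of five atoms: C3, N7, N8 and the two alkyne carbons. On each path C3-N7 drops to a single bond, C1-C5 drops from a triple to a double bond, and the acetyl group on C3 keeps the s-trans shape at the transition state.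

What should the structures alone lead one to expect? The forecaster reasoned that methyl and isopropyl would be two simple alkyl groups with at most a small electronic preference between them. It argued that the groups around the forming carbon-carbon bond should decide. The forecaster reasoned that path 2 would bring the branched isopropyl group and the acetyl group into the same region. It reasoned that path 1 would pair the isopropyl end with the bare nitrogen and the methyl end with the substituted carbon. The forecaster expected that path 1 would have the lower barrier.

What follows is electronic energy at ωB97M-V/def2-TZVP on geometries from B3LYP-D3(BJ)/def2-SVP in the gas phase, with each barrier counted from the separated molecules, wherever nothing else is named. The blind forecast that path 1 would have the lower barrier does not hold: the barrier in electronic energy above the separated molecules at ωB97M-V/def2-TZVP//B3LYP-D3(BJ)/def2-SVP in the gas phase on path 2, 19.8 kcal/mol, and that on path 1, 19.7 kcal/mol, are about the same.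

By bond order is meant the Wiberg bond order in the IAO basis, by charge the IAO charge, at B3LYP-D3(BJ)/def2-SVP. With those terms fixed, how far have the two forming bonds of path 1 come at its saddle point? C3-C5 has covered 28% of the way to its product bond order at the transition state of path 1, and N8-C1 has covered 28% of the way to its product bond order. At the transition state of path 1, C3-C5 and N8-C1 are about equally far along.

Path 2 faces the same question with its own pair of bonds. C3-C1 has covered 29% of the way to its product bond order at the transition state of path 2, and N8-C5 has covered 27% of the way to its product bond order. At the transition state of path 2, C3-C1 and N8-C5 are about equally far along. Along the reaction coordinate as a whole, the transition state is early in both paths.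

How wide is the gap between the two barriers? The barrier in electronic energy above the separated molecules at ωB97M-V/def2-TZVP//B3LYP-D3(BJ)/def2-SVP in the gas phase of path 1 and that of path 2 lie 0.1 kcal/mol apart, which counts as about the same. Path 1 and path 2 lie too close to name a winner.

Do the two saddle points differ at the ends of the dipole? The two paths are about the same in the charge on C3 and the charge on N8, all at the transition state. The alkyne carbons are the atoms where the two paths swap partners, and they are the next place to look. The saddle point of path 1 has a charge of -0.08 e on C1 at the transition state of path 1 and a charge of -0.06 e on C5. The saddle point of path 2 has a charge of -0.07 e on C1 at the transition state of path 2 and a charge of -0.07 e on C5.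

Now the two ring products, each set against the separated starting molecules. The reaction energy in electronic energy between the separate, relaxed molecules of the two sides at ωB97M-V/def2-TZVP//B3LYP-D3(BJ)/def2-SVP in the gas phase on path 2, -49.4 kcal/mol, and that on path 1, -49.2 kcal/mol, are about the same.

One further pair of barriers comes from the method that supplied the geometries. The barrier in electronic energy above the separated molecules at B3LYP-D3(BJ)/def2-SVP in the gas phase on path 2, 15.5 kcal/mol, and that on path 1, 15.5 kcal/mol, are about the same.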